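Both reactions join a diene to the same dienophile, `[CH2:1]=[C:9](Br)C=O`, whose C9 carries the bromine and the aldehyde group while C1 is a bare methylene end. The dienes are `[CH2:6]=[CH:8][C:4](=[CH2:7])C` and `[CH2:6]=[CH:8][C:4](=[CH2:7])OC(C)=O`. They differ in one group on C4: a methyl group in the methyl member, and in the acetoxy member an acetoxy group attached through its oxygen.

Where does that group sit relative to the reacting atoms? C4 forms no new bond. It stands next to C7, one terminus of the diene, and C8 lies between it and C6, the other terminus. The new bonds are C6-C9 and C7-C1, and they close a ring of six atoms. In that ring C6-C8, C4-C7 and C1-C9 drop to single bonds, C8-C4 rises to a double bond, and C4 still carries its group.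

What should a change on C4 do? The forecaster reasoned that the aldehyde and the bromine would pull electron density out of the double bond of the dienophile. It reasoned that a methyl group would be a mild donor to the diene. The forecaster expected the lone pair on the acetoxy oxygen to give stronger donation and to make C7 more nucleophilic. The forecaster expected the acetoxy member to have the lower barrier. The forecaster reasoned that the ester carbonyl would draw on the same lone pair and would limit the gap between the two members.

Unless something else is named, an energy here is an electronic energy at ωB97M-V/def2-TZVP on geometries from B3LYP-D3(BJ)/def2-SVP in the gas phase, and a barrier is counted from the separated molecules. On the order of the two members, the blind forecast that the acetoxy member would have the lower barrier holds: the barrier in electronic energy above the separated molecules at ωB97M-V/def2-TZVP//B3LYP-D3(BJ)/def2-SVP in the gas phase for the methyl member, 16.4 kcal/mol, is higher than that for the acetoxy member, 14.9 kcal/mol. The blind forecast of 1.5 kcal/mol for the gap by which the acetoxy member would lie below the other, both barriers taken in electronic energy above the separated molecules at ωB97M-V/def2-TZVP//B3LYP-D3(BJ)/def2-SVP in the gas phase, came out exactly right, which counts as a hit.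

Across the one change on C4, the barrier in electronic energy above the separated molecules at ωB97M-V/def2-TZVP//B3LYP-D3(BJ)/def2-SVP in the gas phase of the acetoxy member lies 1.5 kcal/mol below that of the methyl member.

The transition states come next, with the reacting atoms in a ring of six atoms, the approach exo and the aldehyde carbonyl s-cis to the C1-C9 double bond in both members. Bond orders are Wiberg bond orders in the IAO basis and charges are IAO charges, at B3LYP-D3(BJ)/def2-SVP. The transition state is early in both members.

The bond to ask about next is C7-C1, which starts at the atom beside C4. Its partner C6-C9 starts at the other terminus. Which of the two has come further in each member? At the transition state of the methyl member, C7-C1 is further along than C6-C9. At the transition state of the acetoxy member, C6-C9 is less advanced than C7-C1.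

How do the two members compare, atom by atom and bond by bond? The two members are about the same in the share of its change in bond order that C6-C9 has made, the share of its change in bond order that C7-C1 has made, the charge on C6, the charge on C9 and the charge on C1, all at the transition state. The atom still to ask about is C7, and here the charge on C7 at the transition state of the acetoxy member, -0.28 e, is more negative than that at the transition state of the methyl member, -0.25 e.

Where does the step end? The reaction energy in electronic energy between the separate, relaxed molecules of the two sides at ωB97M-V/def2-TZVP//B3LYP-D3(BJ)/def2-SVP in the gas phase for the methyl member, -49.9 kcal/mol, is higher than that for the acetoxy member, -51.5 kcal/mol.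

For comparison, the barrier in electronic energy above the separated molecules at B3LYP-D3(BJ)/def2-SVP in the gas phase for the methyl member, 8.3 kcal/mol, is higher than that for the acetoxy member, 6.7 kcal/mol.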